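What did the forecaster have to go on? Only the drawn reaction, `C[C@H:5]([C:2]#N)[CH2:7][CH:9]=O>>C[CH:5]=[CH2:7].N#[C:2][CH:9]=O`, the list of bonds that change, and the kind of calculation to come. It had no length, no bond order and no energy.

What do the structures themselves say? In the reactant `C[C@H:5]([C:2]#N)[CH2:7][CH:9]=O` the carbon C5 carries a methyl group and the cyano carbon C2, and it is bonded to the methylene carbon C7, which in turn carries the aldehyde carbon C9. On the product side stand `C[CH:5]=[CH2:7]` and `N#[C:2][CH:9]=O`. C5-C2 breaks, C7-C9 breaks, and C9-C2 forms. C5-C7 rises to a double bond. No hydrogen changes its place, and the four reacting carbons make a ring of four atoms at the transition state.

How high did the forecaster think the barrier would be? The forecaster reasoned that a carbon group shifting within a four-membered array should be costly. It reasoned that two carbon-carbon sigma bonds are given up for one sigma bond and one pi bond. The forecaster thought that the cyano group could interact with C5 and C9 at once, and it thought that this would ease the shift somewhat. The barrier was expected to be high all the same.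

Where did it place the transition state? The forecaster argued that the energy balance should be unfavourable, and it inferred that the transition state would be late.

What about the two breaking bonds? Both were expected to be long at the transition state. The forecaster pictured C9 drawing the cyano group in while C7 would be releasing toward the alkene, so it expected C7-C9 to be the longer of the two.

The saddle point and the energies at ωB97X-D3/def2-TZVP are those of the data set of Grambow, Pattanaik and Green: electronic energies in the gas phase, each side as the set optimised it, the molecules of a side together as one complex. The set checked that the motion of the imaginary mode fits the bonds that change and reports no path followed down from the saddle point. Bond orders (Wiberg, IAO basis) and IAO charges are ours, at B3LYP-D3(BJ)/def2-SVP on the set's geometries, as is any energy named at that level.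

What does the saddle point look like? The reactant has C5-C2 measuring 1.47 Å in the reactant and C7-C9 measuring 1.51 Å. The calculation gives 1.75 Å for C9-C2 and 2.12 Å for C5-C2 and 1.67 Å for C7-C9 at the transition state. On the two breaking bonds: C5-C2 at the transition state, 2.12 Å, is longer than C7-C9, 1.67 Å. The product side has C9-C2 measuring 1.48 Å in the products' complex.

How far has each bond changed there? By bond order, C5-C2 has made 75% of its change in bond order at the transition state, and C7-C9 has made 29% of its change in bond order. For the new bond, C9-C2 has made 62% of its change in bond order. The ring bond that remains appears as C5-C7 with a bond order of 1.18. Over the set, on average the three forming and breaking bonds stand at 55% of their change in bond order. The saddle point has a single imaginary frequency of 799i cm-1.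

How high is it? The calculation gives an 83.0 kcal/mol barrier above the reactant. Between the two sides it gives a reaction energy of 34.5 kcal/mol. The way back has a reverse barrier of 48.5 kcal/mol above the products' complex.

Now the verdicts, one by one. On the barrier: the blind forecast of 57.0 kcal/mol for the barrier came out 26.0 kcal/mol too low. On the place of the saddle point: the blind forecast that the transition state would be late does not hold: this is a central transition state. On the bond to the cyano carbon: the blind forecast of 2.15 Å for C5-C2 at the transition state came out 0.03 Å too long, which counts as a hit. On the bond to the aldehyde carbon: the forecast of 2.30 Å for C7-C9 came out 0.63 Å too long.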